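`C/[CH:2]=[CH:1]/[CH:3]=[CH2:5].O=C1C=C(F)C(=O)[CH:6]=[CH:4]1`

Two bonds have to be made, C5-C6 and C2-C4, and no bond has to be cut outright: `C/[CH:2]=[CH:1]/[CH:3]=[CH2:5].O=C1C=C(F)C(=O)[CH:6]=[CH:4]1>>C[C@H:2]1[CH:1]=[CH:3][CH2:5][C@@H:6]2C(=O)C(F)=CC(=O)[C@H:4]12`. The step drawn here, read from left to right, is a Diels-Alder reaction.

The left-hand partner is an open-chain diene with five carbons. C5 is its bare methylene end, double-bonded to C3. A single bond joins C3 to C1, and C1 is double-bonded to C2. C2 is the other end of the diene and carries the methyl group, drawn trans across that double bond.

The other partner is a fluorinated benzoquinone: a six-membered ring with two carbonyl groups facing each other across the ring and two ring double bonds between them. One of these double bonds has fluorine on one carbon and hydrogen on the other, and it takes no part in the step. The other, C6-C4, has one hydrogen on each carbon. C6 is attached to the carbonyl carbon next to the fluorine-bearing carbon, and C4 to the second carbonyl carbon.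

C5-C6 forms, and C2-C4 forms in the same step. C1-C2, C5-C3 and C6-C4 each drop to a single bond, while C3-C1 rises to a double bond. At the exo transition state of this step, the reacting atoms form a ring of six atoms.

The product has a new six-membered carbon ring, fused to the old ring along C6-C4, with its one double bond between C3 and C1. C2 now bears the methyl group, a hydrogen and the link to C4. C4 and C6 each keep one hydrogen, and all three of these carbons are drawn as stereocentres.

Geometries from B3LYP-D3(BJ)/def2-SVP; on them electronic energies in the gas phase, barriers from the separated molecules. From B3LYP/def2-SVP to B3LYP-D3(BJ)/def2-SVP this step's barrier goes from 18.7 kcal/mol to 7.0 kcal/mol: by -11.7 kcal/mol. Of its class 3,831 steps are computed alike: for them that move has a median of -10.5 kcal/mol, and eight of ten lie between -12.3 kcal/mol and -9.0 kcal/mol: this step lies inside that span. For a next step of this class computed alike: add the class's median to the barrier at B3LYP/def2-SVP and allow for 1.8 kcal/mol: so near the sum came to the barrier at B3LYP-D3(BJ)/def2-SVP in eight of ten or more of these steps. On this step itself 18.7 kcal/mol with the median added gives 8.2 kcal/mol, 1.2 kcal/mol from the 7.0 kcal/mol at B3LYP-D3(BJ)/def2-SVP: within that allowance.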